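Which bonds have to be made here, and which broken? Read the labels in `CC[C:7]#[N+:2][O-:4].CC[C:6]#[C:9]C>>CC[c:7]1[n:2][o:4][c:6](CC)[c:9]1C`: C7-C9 and O4-C6 are the new bonds on the product side. The step drawn here, read from left to right, is a 1,3-dipolar cycloaddition of a nitrile oxide to an alkyne. And what is gone? No pair of bonded atoms comes apart, yet two triple bonds are lost: C7-N2 and C9-C6 stand triple on the left and are ring bonds on the right. What are you starting from? The first molecule is a chain of C7, N2 and O4, with a formal plus charge on N2, a formal minus charge on O4 and an ethyl group on C7. The second is the alkyne, whose triple bond joins C6, bearing an ethyl group, to C9, bearing a methyl group. Which end meets which? As drawn, the ethyl-bearing C6 takes O4, and the methyl-bearing C9 takes C7. And on the right? One neutral molecule, an isoxazole, with a five-membered ring of C7, N2, O4, C6 and C9 and no formal charges. You find N2 and O4 as ring neighbours there, and the methyl-bearing C9 between the two ethyl-bearing carbons, C7 and C6. A reaction energy is the difference between the separate, relaxed molecules of the two sides; all energies are electronic energies in the gas phase; the geometries come from B3LYP-D3(BJ)/def2-SVP and stay the same at both levels. This step's reaction energy reads -79.5 kcal/mol at B3LYP-D3(BJ)/def2-SVP and -82.7 kcal/mol at ωB97M-V/def2-TZVP: the reaction energy shifts by -3.2 kcal/mol. In this class, with 231 steps counted, the shift has a median of -3.5 kcal/mol, eight of ten from -4.5 kcal/mol to -2.6 kcal/mol; among those counted, this step lies inside that span. For a further step in this class, the class's rule gives that step's reaction energy at ωB97M-V/def2-TZVP as the one at B3LYP-D3(BJ)/def2-SVP less 3.5 kcal/mol, usually to within 1.0 kcal/mol (how far that span reaches from its median); it is the shift's spread that the margin measures: how near either level comes to the true value is another matter. Worked on this step, -79.5 kcal/mol less 3.5 kcal/mol makes -83.0 kcal/mol; at ωB97M-V/def2-TZVP the calculation gives -82.7 kcal/mol; the two values lie 0.3 kcal/mol apart, inside the margin.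

How often such an estimate holds was counted on some computed cases of the class; for further cases it may hold less often.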